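`O=C(c1cccc([C:6]#[N+:3][S-:5])c1)C(F)(F)F.Br[C:2]#[CH:8]`

Two bonds have to form, C6-C8 and S5-C2, and nothing has to break outright: C6-N3 and C8-C2 are drawn as triple bonds on the left of the equation and stand as ring bonds on the right. The whole change, as drawn: `O=C(c1cccc([C:6]#[N+:3][S-:5])c1)C(F)(F)F.Br[C:2]#[CH:8]>>O=C(c1cccc(-[c:6]2[n:3][s:5][c:2](Br)[cH:8]2)c1)C(F)(F)F`.

One molecule is `O=C(c1cccc(C#[N+][S-])c1)C(F)(F)F`, labelled `O=C(c1cccc([C:6]#[N+:3][S-:5])c1)C(F)(F)F`. Its reacting part is a three-atom chain, C6, N3, S5, attached to a benzene ring through C6. N3 carries the formal positive charge and S5 the formal negative charge. S5 is the free end of the chain, with no other substituent. The same benzene ring carries a trifluoroacetyl group, meta to the chain: a ketone whose carbonyl carbon stands between the ring and a trifluoromethyl group. None of the atoms of that group has a label here.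

The other molecule is bromoacetylene, `C#CBr`, labelled `Br[C:2]#[CH:8]`: two carbons joined by the triple bond, with bromine on C2 and hydrogen on C8.

The product is `O=C(c1cccc(-c2cc(Br)sn2)c1)C(F)(F)F`, labelled `O=C(c1cccc(-[c:6]2[n:3][s:5][c:2](Br)[cH:8]2)c1)C(F)(F)F`, an isothiazole with a five-membered ring. That ring runs C6, N3, S5, C2, C8 and back to C6, with N3 and S5 still bonded to each other. Bromine stays on C2, which now has S5 as a neighbour. Hydrogen stays on C8, which lies between C2 and C6. The benzene ring stays on C6, next to N3. The trifluoroacetyl group stays in its place on the benzene ring, now meta to the isothiazole, with its carbonyl and its trifluoromethyl group unchanged. The product as drawn has no formal charges.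

41 reactions that we have computed ourselves make up a card of this reaction's class: each, as drawn, a 1,3-dipolar cycloaddition of a nitrile sulfide to an alkyne, each with a path that joins its two ends; all of them are computed here along the path that bonds the substituted carbon of the alkyne to the sulfur end of the dipole, and pair a nitrile sulfide with a terminal alkyne; this reaction, of which the same holds, is not among them. At ωB97M-V/def2-TZVP//B3LYP-D3(BJ)/def2-SVP in the gas phase, all energies are electronic; a barrier counts from the separated molecules. From 5.6 kcal/mol to 11.5 kcal/mol run the middle eight tenths of the card's barriers; their median, 8.4 kcal/mol, is what the card estimates for this reaction. As an estimate for a member left out, the median of the others has a mean absolute error of 1.9 kcal/mol; for 44% of the members it lies within two kcal/mol. This reaction's calculated barrier is 11.5 kcal/mol. That lies at the upper edge of the span of the card's middle eight tenths. The estimate missed by 3.1 kcal/mol, too low; that is larger than the card's mean error of 1.9 kcal/mol. At the saddle point, for C6-C8 the card's middle eight tenths run from 2.16 Å to 2.36 Å; the median of all, 2.24 Å, is the estimate; the calculated length, 2.33 Å, lies 0.09 Å from it; for S5-C2 the card's middle eight tenths run from 2.71 Å to 3.32 Å; the median of all, 2.85 Å, is the estimate; the calculated length, 2.79 Å, lies 0.06 Å from it. Of the two forming bonds, estimate and calculation have the same one as the longer: S5-C2. By how far its bonds have changed, this is an early transition state.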